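What is the barrier of this step, and how does its number depend on what is counted?

In `O=c1o[cH:5][c:6](C(F)(F)F)[cH:3][cH:2]1`, C2 stands next to the carbonyl carbon, C5 next to the ring oxygen, and C6 carries the trifluoromethyl group. In `CO[C:9]#[C:4]C`, C9 carries the methoxy group and C4 the methyl group. The product drawn is `CO[C:9]1=[C:4](C)[C@@H:2]2C(=O)O[C@H:5]1[C:6](C(F)(F)F)=[CH:3]2`. Two bonds form, C2-C4 and C5-C9. C4-C9 drops to a double bond, C3-C6 rises to a double bond, and C2-C3 and C6-C5 each drop to a single bond.

As drawn, from left to right, this step is a Diels-Alder reaction of a 2-pyrone with an alkyne.

The forecaster reasoned that the alkyne would be a less reactive partner than an alkene because the transition state would distort a linear triple bond. It reasoned that the ring would also have to give up its stabilization and pucker. The forecaster concluded that the barrier should sit somewhat above that of an ordinary activated cycloaddition. The forecaster reasoned that two new bonds would form at the expense of two pi bonds and the stabilization of the ring. It thought that the bicyclic bridge of the product would offset part of the gain. The forecaster expected the product to lie clearly below the separated molecules.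

Unless something else is named, an energy here is an electronic energy at ωB97M-V/def2-TZVP on geometries from B3LYP-D3(BJ)/def2-SVP in the gas phase, and a barrier is counted from the separated molecules. In the calculation the saddle point stands at a barrier of 22.4 kcal/mol in electronic energy above the separated molecules at ωB97M-V/def2-TZVP//B3LYP-D3(BJ)/def2-SVP in the gas phase. The blind forecast of 24.0 kcal/mol for the barrier in electronic energy above the separated molecules at ωB97M-V/def2-TZVP//B3LYP-D3(BJ)/def2-SVP in the gas phase lies 1.6 kcal/mol over the calculated value and counts as a hit.

Now the kind of energy. Zero-point energy enters next, and the step then shows a barrier of 23.0 kcal/mol in electronic energy with zero-point energy above the separated molecules at ωB97M-V/def2-TZVP//B3LYP-D3(BJ)/def2-SVP in the gas phase. The enthalpy counterpart is a barrier of 22.4 kcal/mol in enthalpy above the separated molecules at ωB97M-V/def2-TZVP//B3LYP-D3(BJ)/def2-SVP in the gas phase. Free energy comes next, in its harmonic form, as a barrier of 36.9 kcal/mol in free energy (harmonic, 1 atm) above the separated molecules at ωB97M-V/def2-TZVP//B3LYP-D3(BJ)/def2-SVP in the gas phase. A separate treatment of the low modes gives a barrier of 37.2 kcal/mol in free energy (low modes after Grimme, 1 atm) above the separated molecules at ωB97M-V/def2-TZVP//B3LYP-D3(BJ)/def2-SVP in the gas phase.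

The standard state of a free energy for dissolved molecules is a reference concentration of unit molarity, in place of the fixed pressure of a gas. On that footing the harmonic treatment gives a barrier of 35.0 kcal/mol in free energy (harmonic, 1 M) above the separated molecules at ωB97M-V/def2-TZVP//B3LYP-D3(BJ)/def2-SVP in the gas phase, and the low-mode treatment gives a barrier of 35.3 kcal/mol in free energy (low modes after Grimme, 1 M) above the separated molecules at ωB97M-V/def2-TZVP//B3LYP-D3(BJ)/def2-SVP in the gas phase.

The level of theory is the remaining question, with the geometries left untouched. With the saddle point and the minima on both sides kept as optimised at B3LYP-D3(BJ)/def2-SVP, the barrier in electronic energy above the separated molecules in the gas phase comes to 16.3 kcal/mol at B3LYP-D3(BJ)/def2-SVP, 23.7 kcal/mol at M06-2X/def2-TZVP, 17.8 kcal/mol at PBE0-D3(BJ)/def2-TZVP, 22.2 kcal/mol at ωB97X-D/6-311+G(d,p) and 22.4 kcal/mol at ωB97M-V/def2-TZVP. Three shifts measure this against the geometry's own level. In electronic energy in the gas phase, the change from B3LYP-D3(BJ)/def2-SVP to M06-2X/def2-TZVP//B3LYP-D3(BJ)/def2-SVP raises the barrier, counted from the separated molecules, by 7.4 kcal/mol. Likewise, in electronic energy in the gas phase, the change from B3LYP-D3(BJ)/def2-SVP to PBE0-D3(BJ)/def2-TZVP//B3LYP-D3(BJ)/def2-SVP raises the barrier, counted from the separated molecules, by 1.5 kcal/mol. Finally, in electronic energy in the gas phase, the change from B3LYP-D3(BJ)/def2-SVP to ωB97X-D/6-311+G(d,p)//B3LYP-D3(BJ)/def2-SVP raises the barrier, counted from the separated molecules, by 5.9 kcal/mol.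

Where does the step lead? The path delivers a reaction energy of -39.7 kcal/mol in electronic energy between the minima at the two ends of the path at ωB97M-V/def2-TZVP//B3LYP-D3(BJ)/def2-SVP in the gas phase. The geometry's own level gives a reaction energy of -34.5 kcal/mol in electronic energy between the minima at the two ends of the path at B3LYP-D3(BJ)/def2-SVP in the gas phase. The relaxed molecules show a reaction energy of -46.5 kcal/mol in electronic energy between the separate, relaxed molecules of the two sides at ωB97M-V/def2-TZVP//B3LYP-D3(BJ)/def2-SVP in the gas phase. The blind forecast of -30.0 kcal/mol for the reaction energy in electronic energy between the separate, relaxed molecules of the two sides at ωB97M-V/def2-TZVP//B3LYP-D3(BJ)/def2-SVP in the gas phase lies 16.5 kcal/mol over the calculated value.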